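We stand at the reactant end of the path, and the reaction goes up on the board as drawn: `[H]/[N:8]=[N:7]/[CH:6](N)[C:2](=O)OO>>N/[CH:6]=[N:7]/[NH:8][C:2](=O)OO`. Let us read the left side slowly. C6 carries a hydrogen, an amino group, N7 and C2. C2 is a carbonyl carbon, and its third partner is an oxygen that leads on to a second oxygen with a hydrogen at the end of the chain. N7 is joined to N8 by a double bond, and N8 carries one hydrogen.

Now the right side. C6 still carries its amino group and its hydrogen, and it is now joined to N7 by a double bond. N7 is joined to N8 by a single bond. N8 keeps its hydrogen and has taken on C2, and the carbonyl carbon brings its two-oxygen chain along unchanged. So the group on C2 has moved from C6 to N8, across N7. C6 and N8 are the two ends of this shift, with N7 between them in both structures.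

We can list the changes on the board, one bond to a line. N8-C2 forms. C2-C6 breaks. C6-N7 rises to a double bond. N8-N7 drops to a single bond. Four atoms carry all of this, C2, C6, N7 and N8, and at the transition state they form a ring of four atoms. What we want from the calculation is where along the way that transition state stands and what it costs to reach it.

Two conventions go on the board. What follows is electronic energy at B3LYP-D3(BJ)/def2-SVP in the gas phase wherever nothing else is named, with each barrier counted from the minimum at the reactant end of the path. Bond orders are Wiberg bond orders in the IAO basis.

Take the atoms N8, C2 and C6: at 1% of the stretch of the path in which the bonds change the electronic energy at B3LYP-D3(BJ)/def2-SVP in the gas phase is 10.9 kcal/mol above the minimum at the reactant end of the path, with N8-C2 at 2.16 Å (bond order 0.10), C2-C6 at 1.59 Å (0.87).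

Where does the transition state lie? The transition state lies at 52% of the stretch of the path in which the bonds change. Judged by how far the bond changes have come, the transition state is central. The path runs in one stage.

How high does it stand? The calculation gives a barrier in electronic energy above the minimum at the reactant end of the path at B3LYP-D3(BJ)/def2-SVP in the gas phase that comes to 46.1 kcal/mol. Beside it stands a barrier in electronic energy above the minimum at the reactant end of the path at ωB97M-V/def2-TZVP//B3LYP-D3(BJ)/def2-SVP in the gas phase that comes to 51.2 kcal/mol.

Now we return to N8, C2 and C6: at 99% of the stretch of the path in which the bonds change the electronic energy at B3LYP-D3(BJ)/def2-SVP in the gas phase is 4.7 kcal/mol above the minimum at the reactant end of the path, with N8-C2 at 1.38 Å (bond order 1.11), C2-C6 at 2.38 Å (0.03).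

At 99% of that stretch the path is not yet at its end: the energy there lies 32.2 kcal/mol above the minimum at the product end of the path. The reaction comes out with a reaction energy of -27.5 kcal/mol in electronic energy between the minima at the two ends of the path at B3LYP-D3(BJ)/def2-SVP in the gas phase.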